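The ethyl member: `CC/[C:6](=[N:5]\C)[O:7][c:2]1ccccc1>>CC[C:6]([N:5](C)[c:2]1ccccc1)=[O:7]`. The 4-fluorophenyl member: `C/[N:5]=[C:6](\c1ccc(F)cc1)[O:7][c:2]1ccccc1>>C[N:5]([C:6](c1ccc(F)cc1)=[O:7])[c:2]1ccccc1`. Each of the two reactions drawn here, read from left to right, is a Chapman rearrangement.

Both reactants share a common core: a carbon, C6, double-bonded to the nitrogen N5 and single-bonded to the oxygen O7. In each, N5 carries a methyl group, and O7 carries an unsubstituted phenyl ring, attached through its ring carbon C2. The ethyl member and the 4-fluorophenyl member undergo the same change as drawn: this phenyl ring passes from oxygen to nitrogen. The new bond C2-N5 forms, and C2-O7 breaks. In the drawing, C6-N5 drops to a single bond and O7-C6 rises to a double bond. The one group that differs is bonded directly to C6. This carbon neither gains nor loses a bond to a neighbouring atom, but it stands next to N5 and O7, and each of those atoms does. In the ethyl member the group on C6 is an ethyl group, attached through its methylene carbon. In the 4-fluorophenyl member it is a benzene ring attached through one ring carbon, with the fluorine on the ring carbon opposite that point of attachment. Each product is an amide: N5 bears the methyl group, the phenyl ring and C6, and C6 is a carbonyl carbon that keeps its ethyl or 4-fluorophenyl group.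

Two barriers that lie 1.0 kcal/mol or less apart count as too close to call; the geometries come from B3LYP-D3(BJ)/def2-SVP for both kinds of energy, the harmonic frequencies from the same level; for either member a barrier is the height above the reactant at its lowest located minimum; all barriers here come from one level, B3LYP-D3(BJ)/def2-SVP, in the gas phase; a free energy here means 298.15 K and an ideal gas at 1 atm for every molecule. In electronic energy one finds a barrier of 40.5 kcal/mol for the ethyl member and of 39.4 kcal/mol for the 4-fluorophenyl member; the 4-fluorophenyl member's is the lower by 1.1 kcal/mol. The ethyl member's barrier stands at 39.5 kcal/mol and the 4-fluorophenyl member's at 38.3 kcal/mol in free energy; the 4-fluorophenyl member's is the lower by 1.2 kcal/mol. Going from electronic energy to free energy, the barrier of the ethyl member moves by -1.0 kcal/mol, that of the 4-fluorophenyl member by -1.1 kcal/mol: the gap (the 4-fluorophenyl member's barrier less the ethyl member's) goes from -1.1 kcal/mol to -1.2 kcal/mol and so moves by 0.1 kcal/mol. Over 178 counted pairs, made of 132 reactions of this class, barriers move by 1.0 kcal/mol in the median, gaps by 0.5 kcal/mol, each taken without its sign; in eight of ten pairs the gap moves by 0.9 kcal/mol at most; 99 of the pairs have a gap that is called in electronic energy: in free energy the order is kept in 79 of these, turned round in none and too close to call in 20; the count takes in this pair too. Where a further pair of the class comes in, the gap in electronic energy stands for the gap in free energy, give or take 0.9 kcal/mol in eight cases of ten; against a gap's 0.5 kcal/mol, a barrier's own median move is 1.0 kcal/mol: twice as much or more; these numbers are on the change of the kind of energy alone, not on how true the harmonic treatment is. For this pair the gap's move is 0.1 kcal/mol: within the 0.9 kcal/mol that covers eight cases of ten; and the order stands: the lower barrier is the 4-fluorophenyl member's in electronic energy and in free energy.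

How often such an estimate holds was counted on some computed cases of the class; for further cases it may hold less often.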